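`[NH2:8]C(=N[C@@H:1]([CH2:6]CNC(N1CCC(CC1)c1n(C)nc(c1)-c1c(Cl)c(Cl)ccc1)=O)[C:3]([N:7]([CH3:2])[CH3:5])=[O:4])N`

The carbonyl carbon C3 carries the oxygen O4, the branched carbon C1 and the amide nitrogen N7, and N7 holds the methyl carbons C2 and C5. C1 also bears a guanidine-type group, which holds the hydrogen H8, and the chain through C6, which runs on to a urea link, a piperidine ring, a pyrazole ring and a chlorinated phenyl ring. The whole molecule is `[NH2:8]C(=N[C@@H:1]([CH2:6]CNC(N1CCC(CC1)c1n(C)nc(c1)-c1c(Cl)c(Cl)ccc1)=O)[C:3]([N:7]([CH3:2])[CH3:5])=[O:4])N`. The moving part is the C3-N7 bond. No bond forms or breaks: this is a turn about the bond from carbon to nitrogen in a tertiary amide. Atoms C2, C5, O4 and N8 carry the labels used below, and H8 is a hydrogen on N8. Both energies and geometries were obtained with a neural network potential named OrbMol v2.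

The forecaster worked blind, with a note on the starting form, the drawing and the kind of step, and no number. The groups on N7 were identical methyls, so the motion was read as a swap of C5 and C2 across the amide plane, and the end state was taken to be almost the same structure as the start, apart from small relaxations of the side chain. The barrier was traced to breaking the donation of the N7 lone pair into the carbonyl, with a plain dimethyl amide as the reference. The branched carbon C1 was thought to crowd the methyl on the side away from O4, straining the start and taking a little off that reference barrier. H8 was then weighed: its contact with O4 would polarise the carbonyl and favour the planar form, but at the saddle the exposed lone pair of N7 could accept the same hydrogen, and the forecaster let these effects offset each other. C3-N7 was pictured as losing its partial double-bond character at the saddle and stretching toward a single bond between a carbonyl carbon and a pyramidal nitrogen.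

OrbMol v2 stands in for ωB97M-V in def2-TZVPD. In the first minimum C5 stands on the side of O4, and in the second minimum C2 does. The measure is gas-phase electronic energy, from the starting form. The rotation crosses a 14.2 kcal/mol barrier. The barrier belongs to a single initial conformer. Counted from the start, the final form is 4.1 kcal/mol lower, which gives a barrier of 18.3 kcal/mol for the way back. The forecast of 15.3 kcal/mol for the barrier ended up 1.1 kcal/mol too high. For the end minus the start the guess came to 0.2 kcal/mol, 4.3 kcal/mol too high.

In the first minimum C3-N7 is 1.38 Å, at the saddle point 1.45 Å, in the second minimum 1.35 Å. The forecast of 1.45 Å for the axis at the saddle point met the computed value. The sum of the three bond angles at N7 moves from 356° through about 330° at the saddle point to 360°. The torsion O4-C3-N7-C2 runs from about -165° in the first minimum to 55° at the saddle point and to about 5° in the second minimum, and the torsion O4-C3-N7-C5 goes from about -5° in the first minimum to -66° in the transition state and to about 180° in the second minimum. At the transition state both groups on N7 lean toward O4, one on each face of the carbonyl plane. C3-O4 is 1.22 Å in the first minimum, 1.20 Å at the saddle point and 1.23 Å in the second minimum, and C3-C1 stands at 1.52 Å at the saddle point, against 1.54 Å in the first minimum and 1.54 Å in the second minimum. The distance H8···O4 reads 2.9 Å at the saddle point, against 3.0 Å in the first minimum and 2.2 Å in the second minimum. The group joined through C3-C1 turns as well: the dihedral angle N7-C3-C1-C6 reads -58° in the transition state, against about -90° in the first minimum and about 70° in the second minimum. Only one of the two paths over the top was followed.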